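Notes to self, one step, forecast then numbers. The forecaster could see the structures, the bonds that change, the level, the medium and what was asked, and it could see no number from the calculation.

The step as drawn: `C[C@](C#Cc1cccc(Nc2ncnc3[nH]ccc23)c1)(c1nccs1)[OH:7].CN(C)c1cc[n+:9]([C:8](C)=O)cc1.CC(C)C(=O)[O-:3]>>C[C@](C#Cc1cccc(Nc2ncnc3[nH]ccc23)c1)(c1nccs1)[O:7][C:8](C)=O.CC(C)C(=O)[OH:3].CN(C)c1cc[n:9]cc1`

The change drawn is an acyl transfer from an acyl pyridinium ion to an alcohol, with a carboxylate taking the proton.

O7 and H7 make up the hydroxyl group of the substrate. C8 is the acetyl carbon, bonded to the ring nitrogen N9, and O3 belongs to the isobutyrate. O7-C8 and H7-O3 form; C8-N9 and O7-H7 break.

The forecaster pictured a tight ion pair, with the carboxylate held near the cationic acyl pyridinium. It reasoned that this ion pairing would be the main source of the barrier, because the carboxylate would be well stabilised there and the charge would have to reorganise as the alcohol came in. The acetyl carbon was expected to be a very strong electrophile, tempered somewhat by the dimethylamino group. The forecaster judged the alcohol a poor nucleophile, since the thiazole and alkynyl groups would reduce the nucleophilicity of its oxygen. Those groups should also make its proton more acidic, which would help the carboxylate take it. The forecaster argued that a concerted, charge-neutralising process would keep the barrier in check, and that this alcohol would cost more than a primary one.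

For the transition state, the new carbon-oxygen bond was expected to be advanced yet long. Proton transfer should accompany that bond formation, because a positively charged oxygen would be unfavourable. O7-H7 was thought to be clearly stretched, with the proton somewhat closer to O7 than to O3 or roughly shared.

OrbMol v2 (a neural network potential) supplied the energies and structures. The potential was built to copy ωB97M-V with def2-TZVPD. A small network taught on like steps at the potential's target DFT level corrected the electronic energies.

Energies are gas-phase electronic energy, measured from the minimum at the start of the path; at the start of the path the molecules lie together as one complex.

How high is the step? The calculation shows a 12.2 kcal/mol barrier. The start is one located arrangement of the partners, in one conformer, which need not be the lowest.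

The blind forecast of 11.0 kcal/mol for the barrier lies 1.2 kcal/mol under the calculated value.

For the step as a whole there is a reaction energy that comes to -5.1 kcal/mol between the minima at either end, where the products remain together as one complex.

Now the geometry. Wiberg bond orders are those of GFN2-xTB.

Take the bond to the pyridine nitrogen. The reactants have C8-N9 measuring 1.45 Å at the reactant end of the path, and the saddle point has C8-N9 measuring 1.53 Å at the saddle point. That same structure carries a C8-N9 bond order of 0.82.

Next, the new carbon-oxygen bond. The product shows O7-C8 at 1.38 Å at the product end, and the optimised saddle point shows an O7-C8 length of 1.98 Å at the transition state.

The guess of 1.75 Å for O7-C8 is 0.23 Å shorter than the calculated value.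

Its strength at that point comes out as an O7-C8 bond order of 0.34.

On to the receiving oxygen. The product has H7-O3 of length 0.98 Å at the product end, and the saddle point has an H7-O3 separation of 1.04 Å at the transition state, along with an H7-O3 bond order of 0.67.

That leaves the hydroxyl bond. The reactants show O7-H7 at 1.01 Å at the path's start. The saddle point shows an O7-H7 bond order of 0.17 at the saddle point, and the computed structure there has O7-H7 measuring 1.50 Å at the saddle.

The forecast of 1.15 Å for O7-H7 is 0.35 Å shorter than the calculated value. The electronic energies include no zero-point energy, while a hydrogen moves in this step. The path ends with the pyridine off the carbon, and a shallow adduct in between cannot be ruled out at the reference level.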